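Here is the step as drawn: `C[C@H]1[C@H](C=O)[C@@:1]2(c3ccccc3)[N:9]=[CH:6][C@@H:7]1[N:2]=[N:3]2>>C[C@H]1[C@H](C=O)[C:1](c2ccccc2)=[N:9][CH:6]=[CH:7]1.[N:2]#[N:3]`. The step drawn here, read from left to right, is a retro-Diels-Alder loss of dinitrogen from the bicyclic adduct of an azine and an alkene. In `C[C@@H]1[C@@H:7]2[CH:6]=[N:9][C@@:1](c3ccccc3)([N:3]=[N:2]2)[C@H]1C=O` the phenyl group sits on C1, and the ring carbon bonded to C1 carries the aldehyde group. C7 carries one hydrogen, and the ring carbon bonded to C7 carries a methyl group. Those two substituted ring carbons are bonded to each other and make up one of three bridges, each two atoms long, between the bridgehead atoms C1 and C7. Another bridge is the nitrogen pair N3 and N2, joined by a double bond, with N3 on C1 and N2 on C7. The remaining bridge is N9 and C6, also joined by a double bond, with N9 on C1 and C6 on C7; C6 carries one hydrogen. Two bonds break in the step, C1-N3 and N2-C7, and each of them ties the nitrogen pair to a bridgehead. N3-N2 rises to a triple bond, and that pair leaves as `N#N`. The other product, `C[C@@H]1[CH:7]=[CH:6][N:9]=[C:1](c2ccccc2)[C@H]1C=O`, is a single six-membered ring with N9 as its one nitrogen. In it C1-N9 rises to a double bond, C6-N9 drops to a single bond and C7-C6 rises to a double bond. C1 now bears the phenyl group, the ring carbon and N9, and C7 bears its hydrogen, the ring carbon and C6. Electronic energies in the gas phase, barriers from the reactant at its lowest located minimum; both levels on geometries from B3LYP-D3(BJ)/def2-SVP. +3.6 kcal/mol: by so much this step's barrier moves from B3LYP-D3(BJ)/def2-SVP, 7.2 kcal/mol, to ωB97M-V/def2-TZVP, 10.8 kcal/mol. Over 376 steps of the class, computed alike, that change has a median of +3.3 kcal/mol; its middle eight tenths run from +2.8 kcal/mol to +3.8 kcal/mol: this step lies inside that span. The barrier at ωB97M-V/def2-TZVP of a next step computed alike is estimated by its barrier at B3LYP-D3(BJ)/def2-SVP with the class's median added, give or take 0.5 kcal/mol: eight of ten or more of the counted steps lay inside. Left as it stands, this step's 7.2 kcal/mol at B3LYP-D3(BJ)/def2-SVP lies 3.6 kcal/mol from its barrier at ωB97M-V/def2-TZVP; the sum with the median, 10.5 kcal/mol, is 0.3 kcal/mol off, within the allowance. The 376 steps counted include this step.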